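The bonds to be broken in `CC[C@]1(C)C[C@H:1]2[CH:5]=[CH:3][C@@H:9]1[N:6]=[N:4]2>>CC[C@]1(C)C[CH:1]=[CH:5][CH:3]=[CH:9]1.[N:4]#[N:6]` are C1-N4 and N6-C9, and no bond has to be made between atoms that stand apart on the left. The step drawn here, read from left to right, is a retro-Diels-Alder loss of dinitrogen from the bridged adduct of an azine and an alkene or allene. The reactant is a bicyclic molecule with eight ring atoms: C1 and C9 are its two bridgeheads, and three bridges of two atoms each run between them. One bridge holds the carbon-carbon double bond C3-C5, another the nitrogen-nitrogen double bond N4-N6, and the third a methylene group and a quaternary carbon bearing one methyl and one ethyl group. The methylene end of that bridge is attached to C1, the quaternary carbon to C9. C1 and C9 each carry one hydrogen and are stereocentres in the reactant. Two molecules stand on the right. One is dinitrogen, in which N4-N6 rises to a triple bond and neither nitrogen has a bond to carbon. The other is a six-membered carbon ring with two double bonds. In that ring C1-C5 rises to a double bond, C9-C3 rises to a double bond, and C3-C5 drops to a single bond. Neither C1 nor C9 is a stereocentre on the right. The geometries, the harmonic frequencies and the energies all come from one level, B3LYP-D3(BJ)/def2-SVP in the gas phase; the class is one in which one molecule becomes two; both reaction energies are taken between the separate, relaxed molecules of the two sides, the reactant side's energy being taken off the product side's; 298.15 K, every species an ideal gas at 1 atm. This step's reaction energy: -34.8 kcal/mol in electronic energy, -49.9 kcal/mol in free energy; the correction is -15.1 kcal/mol. One molecule ends as two, so vibration has turned into free motion: the entropy term alone comes to -12.6 kcal/mol; the remaining -2.5 kcal/mol of the correction comes from zero-point energy and thermal enthalpy. Across all classes, over 8,144 computed steps in which one molecule becomes two (none larger than 24 non-hydrogen atoms), the correction has a median of -15.1 kcal/mol, and four in five lie between -17.1 kcal/mol and -13.3 kcal/mol; where no class is known, take 15.1 kcal/mol off the electronic reaction energy and keep a margin of 2.0 kcal/mol. The margin is too narrow for some kinds of splitting, though, which take off about 18 kcal/mol. Counting this class alone, 538 steps give a median correction of -15.3 kcal/mol, four in five between -15.8 kcal/mol and -14.9 kcal/mol; this step lies inside that range. To estimate the reaction energy in free energy of a further step of this class, take 15.3 kcal/mol off its electronic reaction energy and allow 0.5 kcal/mol (how far that range reaches from its median); such a margin covers the correction alone and says nothing of how accurate either reaction energy is. For this step the coarser estimate, -49.9 kcal/mol, meets the computed value to the tenth. The class's rule yields -34.8 kcal/mol less 15.3 kcal/mol, that is -50.1 kcal/mol, and leaves 0.2 kcal/mol to the computed -49.9 kcal/mol: inside the class's margin of 0.5 kcal/mol; on this step the rule by the count of molecules is the closer of the two.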